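Read the drawing first: `C1CC(c2ccc(O)c(/[CH:2]=[N:10]\c3ccc(F)cc3)c2)CCC1=C.C1CC[C@H]([N:9]1/[CH:11]=[CH:5]/C)[C:3](=O)[OH:8]>>c1cc(cc([C@@H:2]([NH:10]c2ccc(F)cc2)[C@@H:5](C)/[CH:11]=[N+:9]2\[C@@H](CCC2)[C:3]([O-:8])=O)c1O)C1CCC(=C)CC1`. C2 is the imine carbon, double-bonded to N10 and attached to the phenol ring, next to the ring carbon bearing the hydroxyl group. N10 carries a phenyl ring with fluorine para to it. C5 is the enamine carbon, carrying a methyl group and double-bonded to C11. C11 sits on N9, the ring nitrogen of the proline unit. On the ring carbon beside N9 stands the carboxylic acid: C3 with O8 and its proton H8.

Between the two sides, C2-C5 forms, N10-H8 forms and H8-O8 breaks. C11-C5 drops to a single bond, N9-C11 becomes a double bond and C2-N10 falls to a single bond. The product carries a plus charge on N9 and a minus charge on O8.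

The drawing shows an addition of a proline enamine to an imine.

The forecaster expected the acid to hand H8 to N10 in one compact cyclic arrangement that would avoid charge separation between the partners. It reasoned that attraction within the bound pair should offset much of the intrinsic cost. It mistakenly thought the hydroxyl group would compete with the acid for the lone pair of N10, which in the Z imine as drawn points away from that group. It also thought that group would polarise the imine. The forecaster judged that the fluorinated aryl group would make the imine slightly more electrophilic. The forecaster concluded that the barrier above the separate molecules would come out positive.

For the overall energy, the forecaster reasoned that trading a carbon-carbon pi bond for a sigma bond should be favourable. It reasoned that the zwitterion and the lost imine conjugation would cost energy. It expected the tight iminium-carboxylate contact to recover much of that cost. The forecaster concluded that the balance would be exothermic.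

Now the numbers. Barriers count from the separate molecules, as gas-phase electronic energy, if nothing else is said. OrbMol v2 (a neural network potential) produced structures and energies.

The saddle point comes with a barrier of 7.3 kcal/mol in electronic energy above the isolated molecules. The blind guess of 6.0 kcal/mol for the barrier in electronic energy above the isolated molecules was 1.3 kcal/mol too low. A single initial conformer underlies the barrier.

Next, the kind of energy. Low modes after Grimme means that each vibration's entropy lies between that of a harmonic oscillator and that of a free rotor, the softer the vibration the closer to the rotor, while zero-point energy and enthalpy stay harmonic. The same saddle point then shows a barrier of 25.2 kcal/mol in free energy (low modes after Grimme, 298 K, 1 atm) above the separate molecules. On the scale of free energy, the barrier counted from the separate molecules stands 17.9 kcal/mol higher than in electronic energy.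

Then the zero of the count, where the two partners lying together offer a second reference. The saddle point has a barrier of 20.6 kcal/mol in electronic energy above the complex of the two partners. The electronic barrier is 13.3 kcal/mol higher from the partners' complex than from the separated molecules. Free energy gives a barrier of 23.3 kcal/mol in free energy above the complex of both partners.

Last, the product side. This step has a reaction energy of -11.7 kcal/mol in electronic energy between the isolated, relaxed molecules of the two sides. The blind forecast of -8.0 kcal/mol for the reaction energy in electronic energy between the separate, relaxed molecules of the two sides proved 3.7 kcal/mol too high. The step also has a reaction energy of 1.6 kcal/mol in electronic energy from the first minimum to the last (the zero here is the complex, not the isolated molecules). The potential imitates ωB97M-V/def2-TZVPD. The energy of the saddle point was lowered by three tenths of a kcal/mol, a shift fitted to DFT on related steps.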